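We have two molecules on the board, `C/[C:2](C1OCCO1)=[S+:3]\[O-:8]` and `FC(F)(F)[CH:9]=[CH2:6]`. In the sulfine, C2 carries a methyl group and a dioxolane ring and is doubly bonded to S3, and S3 in turn holds O8, with the formal plus on sulfur and the formal minus on oxygen. In the alkene, C9 bears the trifluoromethyl group and C6 is the bare methylene end of the double bond. C2 and O8 are the two ends of a three-atom unit, and each can close onto one end of the double bond, so the product has a ring of five atoms.

Two pairings are open to us. In one pairing new bonds form at C2-C9 and O8-C6. In the other, new bonds form at C2-C6 and O8-C9. Either way C2-S3 drops to a single bond, and the carbon-carbon double bond of the alkene drops to a single bond. We call a path substituted carbon at carbon when C9 bonds to C2, and substituted carbon at oxygen when C9 bonds to O8. Each pairing can go through an endo or an exo transition state, and in all four the reacting atoms form a ring of five. The endo substituted carbon at carbon path ends in `C[C@@]1(C2OCCO2)SOC[C@@H]1C(F)(F)F`, the endo substituted carbon at oxygen path in `C[C@]1(C2OCCO2)C[C@@H](C(F)(F)F)OS1`, the exo substituted carbon at carbon path in `C[C@]1(C2OCCO2)SOC[C@@H]1C(F)(F)F`, and the exo substituted carbon at oxygen path in `C[C@@]1(C2OCCO2)C[C@@H](C(F)(F)F)OS1`.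

What should we look for from the structures alone? The forecaster reasoned that bonding C2 to C9 would set two substituted carbons side by side and that the transition state would pay for it. The forecaster argued that bonding C2 to C6 would keep those groups apart. The forecaster expected that both paths with the substituted carbon at oxygen would have barriers below both paths with it at carbon. Within each pair the forecaster judged that endo would only bring the trifluoromethyl group nearer to the groups on C2, so exo should lie below endo. The forecaster expected that the endo substituted carbon at carbon path would have the highest barrier, with both penalties falling on one path.

For the energies, the level is ωB97M-V/def2-TZVP//B3LYP-D3(BJ)/def2-SVP in the gas phase and the energies are given in electronic energy, unless something else is named; a barrier is counted from the separated molecules. The blind forecast that the barriers would rise in the order the exo substituted carbon at oxygen path, the endo substituted carbon at oxygen path, the exo substituted carbon at carbon path and the endo substituted carbon at carbon path does not hold: in rising order of the barrier in electronic energy above the separated molecules at ωB97M-V/def2-TZVP//B3LYP-D3(BJ)/def2-SVP in the gas phase: the endo substituted carbon at carbon path, 22.7 kcal/mol, and the endo substituted carbon at oxygen path, 23.0 kcal/mol, and the exo substituted carbon at oxygen path, 23.3 kcal/mol, about the same; the exo substituted carbon at carbon path, 24.8 kcal/mol.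

Now we walk to the saddle points. Take the pairing that joins C2 to C9. The optimised structures show C2-C9 at 2.30 Å and O8-C6 at 2.02 Å at the transition state of the endo substituted carbon at carbon path, and C2-C9 at 2.35 Å and O8-C6 at 2.02 Å at the transition state of the exo substituted carbon at carbon path. The other pairing joins C2 to C6. Here the saddle points have C2-C6 at 2.17 Å and O8-C9 at 2.21 Å at the transition state of the endo substituted carbon at oxygen path, and C2-C6 at 2.18 Å and O8-C9 at 2.20 Å at the transition state of the exo substituted carbon at oxygen path.

Set the two endo paths beside each other. The barrier in electronic energy above the separated molecules at ωB97M-V/def2-TZVP//B3LYP-D3(BJ)/def2-SVP in the gas phase of the endo substituted carbon at oxygen path and that of the endo substituted carbon at carbon path lie 0.3 kcal/mol apart, which counts as about the same. The endo substituted carbon at carbon path and the endo substituted carbon at oxygen path lie too close to name a winner. Now bring in the exo paths. The barrier in electronic energy above the separated molecules at ωB97M-V/def2-TZVP//B3LYP-D3(BJ)/def2-SVP in the gas phase of the exo substituted carbon at carbon path lies 2.1 kcal/mol above that of the endo substituted carbon at carbon path. The barrier in electronic energy above the separated molecules at ωB97M-V/def2-TZVP//B3LYP-D3(BJ)/def2-SVP in the gas phase of the endo substituted carbon at carbon path and that of the exo substituted carbon at oxygen path lie 0.6 kcal/mol apart, which counts as about the same.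

How far along are these saddle points? For the bookkeeping, the charges are IAO charges and the bond orders are of Wiberg's kind, in the IAO basis, at B3LYP-D3(BJ)/def2-SVP. The transition state is early in all four paths. At the transition state of the endo substituted carbon at carbon path, O8-C6 and C2-C9 are about equally far along.

Now the charges on the two endo saddle points, atom by atom. The path with C2 bonding to C9 has a charge of -0.13 e on C2 at the transition state of the endo substituted carbon at carbon path and a charge of -0.67 e on O8. Its alkene ends show a charge of -0.25 e on C9 and a charge of -0.17 e on C6. The path with C2 bonding to C6 has a charge of -0.13 e on C2 at the transition state of the endo substituted carbon at oxygen path and a charge of -0.69 e on O8. Its alkene ends come to a charge of -0.30 e on C6 and a charge of -0.13 e on C9.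

Finally we go on from the separated molecules to the four products on the board. In rising order of the reaction energy in electronic energy between the separate, relaxed molecules of the two sides at ωB97M-V/def2-TZVP//B3LYP-D3(BJ)/def2-SVP in the gas phase: the exo substituted carbon at oxygen path, -37.7 kcal/mol; the endo substituted carbon at oxygen path, -36.6 kcal/mol, and the exo substituted carbon at carbon path, -35.9 kcal/mol, about the same; the endo substituted carbon at carbon path, -33.5 kcal/mol.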